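Which bonds have to be made and broken can be read from the reaction as drawn, `O=[C:3]=[CH:7]Cl.O=[C:8]=[CH:9]C(F)(F)F>>O=[C:3]1[C@@H:7](Cl)[C:8](=O)[C@H:9]1C(F)(F)F`. As drawn, from left to right, this step is a [2+2] cycloaddition of two ketenes to a cyclobutane-1,3-dione. Two bonds form, C7-C8 and C3-C9; no bond breaks outright, and C7-C3 and C9-C8 each drop to a single bond. The first molecule is chloroketene, in which C3 is the central carbon, double-bonded to oxygen and to C7, and C7 bears a chlorine atom and a hydrogen atom. The second molecule is trifluoromethylketene, in which C8 is the central carbon, double-bonded to oxygen and to C9, and C9 bears a hydrogen atom and the trifluoromethyl group. Each new bond joins the central carbon of one ketene to the substituted end carbon of the other. The product has a four-membered ring with the sequence C3, C7, C8, C9, which places the carbonyl carbons C3 and C8 across the ring from each other, and likewise C7 and C9. In the product as drawn, C7 and C9 are both stereocentres. Every barrier here is an electronic energy at B3LYP-D3(BJ)/def2-SVP; the geometries are those optimised in the gas phase, and a solvent model enters by single-point energies on them; each barrier stands above the separated molecules. The barrier of this step is 12.8 kcal/mol in the gas phase, 10.1 kcal/mol in a conductor-like polarizable continuum model of toluene: a change of -2.7 kcal/mol. Looking at all 51 counted steps of this class, the median of the shifts is -2.5 kcal/mol, and -3.5 kcal/mol to -1.7 kcal/mol is the span of eight in ten; this step, itself not counted, lies within that span. As for a further step of this class, its barrier in the gas phase less 2.5 kcal/mol stands for the one in the conductor-like model of toluene, in most cases within 1.0 kcal/mol, the farthest that the span runs from its median; the margin speaks of the shift alone and leaves open whether the continuum model is right. On the present step 12.8 kcal/mol less 2.5 kcal/mol comes out at 10.3 kcal/mol; in the conductor-like model of toluene the calculation finds 10.1 kcal/mol, so that 0.2 kcal/mol lies between the two, inside the margin; without the 2.5 kcal/mol of the rule the gap is 2.7 kcal/mol.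

How often such an estimate holds was counted on some computed cases of the class; for further cases it may hold less often.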